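On seeing the structures, the forecaster thought of a shift of a carbon substituent from one atom to another within a conjugated backbone. The step is `C=[C:8](N)/[C:4](N)=C(/O)[N:3]=[CH2:5]>>[H]/[O+]=C(\[N:3]([CH2-:5])[C:8](=C)N)[C-:4]=[NH2+]`. In the reactant `C=[C:8](N)/[C:4](N)=C(/O)[N:3]=[CH2:5]`, C8 carries an amino group and a terminal methylene group and is bonded to C4, which carries an amino group of its own. N3 is joined to the methylene carbon C5 by a double bond and to the carbon that bears the hydroxyl group. In the product `[H]/[O+]=C(\[N:3]([CH2-:5])[C:8](=C)N)[C-:4]=[NH2+]`, C8 stands on N3. Two bonds change as drawn: C8-N3 forms and C4-C8 breaks.

The forecaster pictured a bridged arrangement in which C8 would be partly bonded to both C4 and N3. It reasoned that such a migration should be costly, since the migrating carbon would have to span two centres at once. The forecaster argued that the conjugation of the backbone would be interrupted at the bridged geometry. The forecaster judged the product, with its formal charges on oxygen, on C4 and on C5, to be strongly charge-separated, and it reasoned that this should push the barrier up. It expected the amino groups to help only slightly. The forecaster inferred that the transition state should lie toward the product side. It therefore expected the new bond to be more developed than the old one would be broken, with the forming distance the shorter of the two.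

The geometry comes first. In the calculation the reacting atoms form a ring of four atoms at the saddle point, which shows C8-N3 at 1.60 Å and C4-C8 at 1.90 Å at the transition state. For reference, the calculation gives a C4-C8 distance of 1.49 Å at the reactant end of the path and a C8-N3 distance of 1.48 Å at the product end of the path. The saddle point has a single imaginary frequency of 328i cm-1, and of the stretching of the two forming and breaking bonds in the imaginary mode, C4-C8 makes up 85%.

How far has each bond changed there? Throughout, bond orders are Wiberg bond orders in the IAO basis and charges are IAO charges, at B3LYP-D3(BJ)/def2-SVP. The calculation gives a C8-N3 bond order of 0.72 at the transition state and a C4-C8 bond order of 0.50. In terms of progress, C8-N3 stands at 80% of its change in bond order, while C4-C8 stands at 52% of its change in bond order. C8-N3 is further along than C4-C8 at the transition state, and along the path the bonds change in one stage. The third bond on the list is described by the calculation with a C5-N3 bond order of 1.61 at the transition state. The charges on the two termini of the shift can be followed as well. On the nitrogen the calculation gives -0.25 e on N3 at the reactant end of the path and -0.01 e on N3 at the transition state. On the carbon that is left, it gives 0.11 e on C4 at the reactant end of the path and -0.06 e on C4 at the transition state.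

The energies need a convention: the level is ωB97M-V/def2-TZVP//B3LYP-D3(BJ)/def2-SVP in the gas phase and the energies are given in electronic energy, unless something else is named; a barrier is counted from the minimum at the reactant end of the path. The calculation gives a barrier of 80.4 kcal/mol in electronic energy above the minimum at the reactant end of the path at ωB97M-V/def2-TZVP//B3LYP-D3(BJ)/def2-SVP in the gas phase. For the step as a whole it gives a reaction energy of 59.5 kcal/mol in electronic energy between the minima at the two ends of the path at ωB97M-V/def2-TZVP//B3LYP-D3(BJ)/def2-SVP in the gas phase. What the choice of functional does to the height can be read from three single points: on this one geometry the barrier in electronic energy above the minimum at the reactant end of the path in the gas phase comes to 81.5 kcal/mol at B3LYP-D3(BJ)/def2-SVP, 80.8 kcal/mol at M06-2X/def2-TZVP and 80.4 kcal/mol at ωB97M-V/def2-TZVP.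

The items of the forecast can now be taken one by one. On the forming bond, the blind forecast of 1.75 Å for C8-N3 at the transition state came out 0.15 Å too long, which counts as a hit. On the breaking bond, the forecast of 2.05 Å for C4-C8 came out 0.15 Å too long, which counts as a hit. On the position of the saddle point along the path, the blind forecast that the transition state would be late holds: the transition state is late. On the height of the barrier, the blind forecast of 58.0 kcal/mol for the barrier in electronic energy above the minimum at the reactant end of the path at ωB97M-V/def2-TZVP//B3LYP-D3(BJ)/def2-SVP in the gas phase came out 22.4 kcal/mol too low.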